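`Fc1ccc([CH2:7]/[CH:6]=[CH:8]\[CH:10]=[CH:5]/[CH:1]=[CH2:9])cc1>>Fc1ccc(/[CH:7]=[CH:6]/[CH:8]=[CH:10]\[CH:5]=[CH:1]/[CH3:9])cc1`

`FC(F)(F)O[CH2:7]/[CH:6]=[CH:8]\[CH:10]=[CH:5]/[CH:1]=[CH2:9]>>FC(F)(F)O/[CH:7]=[CH:6]/[CH:8]=[CH:10]\[CH:5]=[CH:1]/[CH3:9]`

The two reactions drawn here belong to one class: read from left to right, each is a [1,7]-sigmatropic hydrogen shift.

The single change between the two structures stands on C7: the 4-fluorophenyl member bears a 4-fluorophenyl ring there, joined through the ring carbon opposite the fluorine, and the trifluoromethoxy member bears a trifluoromethoxy group, joined through its oxygen. Each reactant is an open chain of seven carbon atoms, running C7, C6, C8, C10, C5, C1, C9, with double bonds at C6-C8, C10-C5 and C1-C9. C7 is a saturated carbon that holds H7 and the varied group, and C9 is a terminal methylene carbon. In both reactions H7 passes from one end of the chain to the other: the H7-C7 bond breaks and the H7-C9 bond forms in the same step. C6-C8, C10-C5 and C1-C9 each drop to a single bond, and C7-C6, C8-C10 and C5-C1 each rise to a double bond. The varied group sits directly on a reacting atom, C7, the carbon that loses H7. Each product is again an open chain of seven carbon atoms, now ending in a methyl group at C9, which holds the former H7, with the varied group on C7, a double-bonded carbon.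

A barrier means, for both members, the height above the reactant at its lowest located minimum; the geometries come from B3LYP-D3(BJ)/def2-SVP for both kinds of energy, the harmonic frequencies from the same level; gaps of 1.0 kcal/mol or less are left uncalled; the barriers are given at B3LYP-D3(BJ)/def2-SVP, in the gas phase, all of them; the free energies are for 298.15 K, each molecule taken as an ideal gas at 1 atm.

For the 4-fluorophenyl member the barrier in electronic energy is 18.2 kcal/mol, for the trifluoromethoxy member it is 19.8 kcal/mol; the 4-fluorophenyl member's is the lower by 1.6 kcal/mol.

The 4-fluorophenyl member comes to a barrier of 18.0 kcal/mol in free energy, the trifluoromethoxy member to one of 18.8 kcal/mol: 0.8 kcal/mol apart, and so too close to call.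

The 4-fluorophenyl member's barrier moves by -0.2 kcal/mol from electronic energy to free energy, the trifluoromethoxy member's by -1.0 kcal/mol; the gap between the two, counted as the trifluoromethoxy member's barrier less the 4-fluorophenyl member's, changes from +1.6 kcal/mol to +0.8 kcal/mol, by 0.8 kcal/mol.

For the 164 pairs counted in this class, which 66 reactions make up, barriers move by 0.7 kcal/mol in the median, gaps by 0.3 kcal/mol, each taken without its sign; in eight of ten pairs the gap moves by 0.7 kcal/mol at most; of the 102 pairs whose gap is called in electronic energy, the order in free energy is the same in 79, the reverse in none and too close to call in 23; this pair is one of those counted.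

When a further pair of the class is taken up, the gap in free energy is estimated as the gap in electronic energy, plus or minus 0.7 kcal/mol in eight cases of ten; a barrier by itself moves by 0.7 kcal/mol in the median, at least twice as far as a gap (0.3 kcal/mol); the 0.7 kcal/mol comes from the spread of the gaps' moves and says nothing of the error of the harmonic treatment.

For this pair the gap's move is 0.8 kcal/mol: beyond the 0.7 kcal/mol that covers eight cases of ten; the pair's order, called in electronic energy, comes too close to call in free energy.

How often such an estimate holds was counted on some computed cases of the class; for further cases it may hold less often.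

The electronic barriers are better taken from ωB97M-V/def2-TZVP, which on the same geometries gives 25.2 kcal/mol for the 4-fluorophenyl member and 26.5 kcal/mol for the trifluoromethoxy member.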